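`O=[C:8]=[C:9](Cl)Cl.CC(C)(c1ccoc1)[C:2]#[CH:6]>>CC(C)(c1ccoc1)[C:2]1=[CH:6][C:9](Cl)(Cl)[C:8]1=O`

`O=[C:8]=[C:9](Cl)Cl.CC(C)(c1ccco1)[C:2]#[CH:6]>>CC(C)(c1ccco1)[C:2]1=[CH:6][C:9](Cl)(Cl)[C:8]1=O`

The two reactions shown share their class: either one, taken from left to right as drawn, is a [2+2] cycloaddition of a ketene with an alkyne to a cyclobutenone.

Single change between the two structures: the point where the furan ring is attached. In the 3-furyl member the ring is joined to the rest of the alkyne through a ring carbon with no bond to the ring oxygen; in the 2-furyl member it is joined through a ring carbon bonded directly to that oxygen.

Left-hand side of each reaction: two separate molecules. One is the ketene, with the oxygen on C8 and two chlorines on C9. The other is a terminal alkyne, with C2 triple-bonded to C6, hydrogen on C6, and a dimethyl-substituted carbon on C2 that carries the furan ring.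

Right-hand side of each reaction: one molecule, a cyclobutenone with a four-membered ring and the same furyl-bearing dimethyl-substituted carbon as a substituent.

Same bond changes in both members. C9-C6 forms and C8-C2 forms, and these new bonds close the ring C2, C6, C9, C8. C9-C8 drops to a single bond. C2-C6 is triple on the left-hand side and double on the right-hand side. Neither drawn reaction breaks a bond outright.

Position of the changed group: the furyl group stands on none of C2, C6, C8 or C9, and next to none of them. The dimethyl-substituted carbon stands between it and C2, and the attached ring carbon is two bonds from C2 on both sides of each reaction.

Neither the level nor the medium changes: each number is a reaction energy at B3LYP-D3(BJ)/def2-SVP in the gas phase; neither kind of energy has structures of its own: structures and harmonic frequencies are those of B3LYP-D3(BJ)/def2-SVP; two reaction energies within 1.0 kcal/mol of each other are too close to call; otherwise the more negative one is named as the lower; one definition serves both members: right-hand side less left-hand side, taken between the separate, relaxed molecules of the two sides; in the zero-point-corrected energy each molecule's electronic energy is raised by the zero-point energy of its harmonic vibrations.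

The 3-furyl member has a reaction energy of -60.5 kcal/mol in electronic energy, the 2-furyl member one of -59.3 kcal/mol; the 3-furyl member's reaction energy is the lower of the two, by 1.2 kcal/mol.

The reaction energies in the zero-point-corrected energy are -56.9 kcal/mol (the 3-furyl member) and -55.8 kcal/mol (the 2-furyl member); the difference comes to 1.1 kcal/mol, and the lower value belongs to the 3-furyl member.

Subtracting the 3-furyl member's reaction energy from the 2-furyl member's gives the energy of a formal exchange: the 2-furyl member's reaction forwards, the 3-furyl member's backwards.

The shifts from electronic energy to the zero-point-corrected energy are +3.6 kcal/mol (the 3-furyl member) and +3.5 kcal/mol (the 2-furyl member); the difference reads +1.2 kcal/mol in electronic energy and +1.1 kcal/mol in the zero-point-corrected energy and so changes by 0.1 kcal/mol.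

Within the class (83 counted pairs from 74 reactions), by size, reaction energies shift by 4.0 kcal/mol in the median and differences change by 0.2 kcal/mol; eight in ten differences change by no more than 0.4 kcal/mol; ranking is possible in electronic energy for 77 pairs: in the zero-point-corrected energy the ranking comes out the same in 74, opposite in none, too close to call in 3; this pair is one of the pairs counted for the class.

If a further pair from the class is to be judged, take the difference as it stands in electronic energy and use that value in the zero-point-corrected energy: eight pairs out of ten stay within 0.4 kcal/mol; of the 77 ranked pairs the ranking survives in 74; single reaction energies are shifted at least twice as much, 4.0 kcal/mol against 0.2 kcal/mol in the median; whether the harmonic treatment is right in itself, these counts do not say.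

This pair's own difference changes by 0.1 kcal/mol between the two settings, within the rule's 0.4 kcal/mol; the 3-furyl member stays the lower member, in electronic energy and in the zero-point-corrected energy.

How often such an estimate holds was counted on some computed cases of the class; for further cases it may hold less often.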